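On seeing the two structures, the forecaster pictured a single ring closure in which both new bonds would be made within one transition state. The structures themselves are `CC(=O)[CH:4]=[N+:5]=[N-:2]` and `[CH2:1]=[C:8](C)C1CC1`, and the product is `CC(=O)[C@H:4]1[N:5]=[N:2][CH2:1][C@@:8]1(C)C1CC1`; partner A is `CC(=O)[CH:4]=[N+:5]=[N-:2]`, which bears N2, C4 and N5, and partner B is `[CH2:1]=[C:8](C)C1CC1`, which bears C1 and C8. As drawn, C4 carries the acetyl group and one hydrogen, N5 stands between C4 and the terminal N2, C1 is an unsubstituted methylene end, and C8 carries a methyl group and a cyclopropyl ring. The C4-C8 bond forms and the N2-C1 bond forms, and the product ring so closed has five members.

The forecaster reasoned that the acetyl group would draw electron density out of the diazo unit, and that the methyl and cyclopropyl groups would push density toward the methylene end of the alkene. It reasoned that N2-C1 should therefore have the open approach and the good orbital match, so that this contact would be the closer of the two. The forecaster thought that C4-C8 would be kept apart by the groups on both of its carbon atoms, so that this contact should be noticeably longer. For the barrier, the forecaster argued that building a quaternary carbon and dulling the nucleophilic end of the diazo compound should add to the cost, and that the complementary character of the two molecules would give part of it back. The forecaster judged that the value should stand toward the top of the range it thought usual for additions of this kind. As to the look of the saddle point, the forecaster pictured partial bonds that would stand about midway between contact and product length, and its guess was central.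

The geometry comes before the energies. In the optimised saddle point the reacting atoms form a ring of five atoms, with the acetyl carbonyl group in the s-trans arrangement relative to the C4-N5 bond, and with C4-C8 measuring 2.28 Å at the transition state. For this carbon-carbon contact, the forecast of 2.45 Å for C4-C8 was 0.17 Å too long. The other new bond appears with N2-C1 measuring 2.12 Å. The forecast of 2.25 Å for N2-C1 was 0.13 Å too long, which counts as a hit. For scale, the finished ring has C4-C8 measuring 1.56 Å at the product end of the path and N2-C1 measuring 1.48 Å.

A word on conventions is needed here: energies are given in electronic energy at ωB97M-V/def2-TZVP//B3LYP-D3(BJ)/def2-SVP in the gas phase, unless something else is named, and a barrier is counted from the separated molecules. The cost of deforming the two molecules is part of the computed account, and the electronic distortion energy of partner A at B3LYP-D3(BJ)/def2-SVP in the gas phase, 26.4 kcal/mol, is larger than that of partner B, 10.7 kcal/mol. Against this the calculation sets an electronic interaction energy of -21.1 kcal/mol between the two distorted partners at the transition state at B3LYP-D3(BJ)/def2-SVP in the gas phase. At the geometry's own level these contributions belong to a barrier of 15.9 kcal/mol in electronic energy above the separated molecules at B3LYP-D3(BJ)/def2-SVP in the gas phase. The refined single-point energy yields a barrier of 20.5 kcal/mol in electronic energy above the separated molecules at ωB97M-V/def2-TZVP//B3LYP-D3(BJ)/def2-SVP in the gas phase. On that quantity, the blind forecast of 19.0 kcal/mol for the barrier in electronic energy above the separated molecules at ωB97M-V/def2-TZVP//B3LYP-D3(BJ)/def2-SVP in the gas phase was 1.5 kcal/mol too low, which counts as a hit.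

What remains is how far the bonding has changed at the saddle point. For that question, the bond orders are of Wiberg's kind, in the IAO basis and the charges are IAO charges, at B3LYP-D3(BJ)/def2-SVP. By this count, C4-C8 stands at 36% of its change in bond order at the transition state, and N2-C1 stands at 40% of its change in bond order. Averaged over both, the two forming bonds have made 38% of their change in bond order on average. Regarding the position along the path, the blind forecast that the transition state would be central does not hold: this is an early transition state.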